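The drawing commits us to this much: `CO[Si:4]OC.Fc1c(F)c(F)c([SiH3:2])c(F)c1F>>CO[SiH:4](OC)[SiH2:2]c1c(F)c(F)c(F)c(F)c1F`. On the left, Si4 carries two methoxy groups through their oxygen atoms and has no other substituent. In the second molecule, Si2 holds three hydrogens, H2 among them, and a benzene ring whose other five positions each bear a fluorine atom. On the right, Si4 holds both methoxy groups, the former H2 and Si2, while Si2 keeps the fluorinated ring and two hydrogens. Reading the labels, Si4-Si2 forms, Si4-H2 forms and Si2-H2 breaks. So two bonds form, both at Si4, and one breaks.

The step drawn here, read from left to right, is an insertion of a silylene into the Si-H bond of a hydrosilane.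

The drawing stops there. It carries no energies, and a careful reader has to ask what the word barrier refers to. How high is the saddle point between the two ends? Counted from which starting point, in which kind of energy, and with which method? Does the figure stay put when the method changes while the atoms stay where they are? And where does the path end, relative to where it began?

Those conditions have to be fixed before any figure means anything. Unless something else is named, an energy here is an electronic energy at ωB97M-V/def2-TZVP on geometries from B3LYP-D3(BJ)/def2-SVP in the gas phase and a barrier is counted from the complex of the two partners. The calculation assigns this saddle point a barrier of 31.6 kcal/mol above the complex of the two partners, in electronic energy at ωB97M-V/def2-TZVP//B3LYP-D3(BJ)/def2-SVP in the gas phase.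

That is one figure from one method. What becomes of it on the very same structures under the other methods? Keeping the structures of the saddle point and of the minima on both sides as B3LYP-D3(BJ)/def2-SVP gave them, the barrier in electronic energy above the complex of the two partners in the gas phase is 35.1 kcal/mol at B3LYP-D3(BJ)/def2-SVP, 31.5 kcal/mol at M06-2X/def2-TZVP, 24.0 kcal/mol at PBE0-D3(BJ)/def2-TZVP, 34.0 kcal/mol at ωB97X-D/6-311+G(d,p) and 31.6 kcal/mol at ωB97M-V/def2-TZVP.

Each of these still has to be set against the level that produced the geometries, and a careful reader takes them one at a time. From B3LYP-D3(BJ)/def2-SVP to M06-2X/def2-TZVP//B3LYP-D3(BJ)/def2-SVP the barrier, counted from the complex of the two partners, falls by 3.6 kcal/mol; both barriers are in electronic energy in the gas phase. Next in line, from B3LYP-D3(BJ)/def2-SVP to PBE0-D3(BJ)/def2-TZVP//B3LYP-D3(BJ)/def2-SVP the barrier, counted from the complex of the two partners, falls by 11.1 kcal/mol; both barriers are in electronic energy in the gas phase. And for the remaining comparison, from B3LYP-D3(BJ)/def2-SVP to ωB97X-D/6-311+G(d,p)//B3LYP-D3(BJ)/def2-SVP the barrier, counted from the complex of the two partners, falls by 1.1 kcal/mol; both barriers are in electronic energy in the gas phase.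

One question is left: where does the step lead, once the saddle point is passed? The step has a -18.0 kcal/mol reaction energy between the minima at the two ends of the path, in electronic energy at B3LYP-D3(BJ)/def2-SVP in the gas phase. The same step shows a -20.1 kcal/mol reaction energy between the minima at the two ends of the path, in electronic energy at ωB97M-V/def2-TZVP//B3LYP-D3(BJ)/def2-SVP in the gas phase.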